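The case is drawn as `COC(=O)c1cccc[c:9]1[O:1][C:2](SC)=[S:7]>>COC(=O)c1cccc[c:9]1[S:7][C:2](SC)=[O:1]`. On the left, the benzene ring carries O1 at C9, and the ring carbon next to C9 bears the methyl ester group. O1 joins C9 to C2, and C2 holds two other partners: S7 through a double bond, and a second sulfur that carries a methyl group. On the right, S7 stands on C9, while C2 has a double bond to O1 and keeps the methyl-bearing sulfur. The ester group keeps its place on both sides of the arrow, and the drawing changes no bond within it.

The step drawn here, read from left to right, is a 1,3 shift of an aryl group from oxygen to sulfur in O-aryl thiono compounds.

Reading the two sides against each other, C9-S7 forms and C9-O1 breaks. O1-C2 rises to a double bond, and C2-S7 drops to a single bond. The drawing stops there: it gives no height for the barrier of this step. The saddle point and the minima on both sides were optimised at B3LYP-D3(BJ)/def2-SVP. Every other level in this discussion is a single point on those structures. Two questions stay open. How high is the barrier at the level of the geometry? And how far does that number differ when the energy of those structures is taken at the two other levels?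

What follows is electronic energy at B3LYP-D3(BJ)/def2-SVP in the gas phase, with each barrier counted from the reactant at its lowest located minimum, wherever nothing else is named. The differences between levels come first. From B3LYP-D3(BJ)/def2-SVP to M06-2X/def2-TZVP//B3LYP-D3(BJ)/def2-SVP the barrier, counted from the reactant at its lowest located minimum, rises by 2.5 kcal/mol; both barriers are in electronic energy in the gas phase. The other single-point level is a separate case: from B3LYP-D3(BJ)/def2-SVP to PBE0-D3(BJ)/def2-SVP//B3LYP-D3(BJ)/def2-SVP the barrier, counted from the reactant at its lowest located minimum, moves by 0.1 kcal/mol: the two values count as about the same; both barriers are in electronic energy in the gas phase. Now the barriers themselves. In this case, one set of structures, the saddle point and the minima on both sides as optimised at B3LYP-D3(BJ)/def2-SVP, gives a barrier in electronic energy above the reactant at its lowest located minimum in the gas phase of 39.6 kcal/mol at B3LYP-D3(BJ)/def2-SVP, 42.1 kcal/mol at M06-2X/def2-TZVP and 39.7 kcal/mol at PBE0-D3(BJ)/def2-SVP.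

What separates the two ends of the step? The calculation arrives at a -10.7 kcal/mol reaction energy at B3LYP-D3(BJ)/def2-SVP in the gas phase, in electronic energy, between the reactant and the product, each at its lowest located minimum. A single point on each minimum yields a -11.0 kcal/mol reaction energy at M06-2X/def2-TZVP//B3LYP-D3(BJ)/def2-SVP in the gas phase, in electronic energy, between the reactant and the product, each at its lowest located minimum. The remaining single-point level yields a -10.9 kcal/mol reaction energy at PBE0-D3(BJ)/def2-SVP//B3LYP-D3(BJ)/def2-SVP in the gas phase, in electronic energy, between the reactant and the product, each at its lowest located minimum.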